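At the saddle point of this ring closure, how far has the one new bond come? The step as drawn is `C/[C:8](=[N:3]\c1ccccc1)[N-:9][N+:1]#[C:6]C(F)F>>C[c:8]1[n:3](-c2ccccc2)[c:6](C(F)F)[n:1][n:9]1`. As drawn, from left to right, this step is a ring closure of an N-imidoyl nitrile imine to a 4H-1,2,4-triazole.

In the open chain, C8 carries a methyl group and is double-bonded to N3, which bears the phenyl group. C8 is also bonded to N9, the atom with the formal negative charge. N9 is bonded to N1, which has the formal positive charge and is triply bonded to C6, and C6 carries the difluoromethyl group. The product `C[c:8]1[n:9][n:1][c:6](C(F)F)[n:3]1-c1ccccc1` contains a five-membered ring. C6-N3 forms, and this is the one new bond in the drawing. Along the chain the drawn bonds are rewritten: C8-N3 drops to a single bond, N9-C8 rises to a double bond, and C6-N1 drops to a double bond. Three questions are open. How far apart are C6 and N3 at the saddle point? How much have the bonds of the chain changed by then? How high is the climb?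

For the bonding, the charges are IAO charges and the bond orders are of Wiberg's kind, in the IAO basis. The optimised saddle point has a single imaginary frequency of 209i cm-1. It shows C6-N3 at 2.46 Å at the transition state, and the product side has C6-N3 at 1.38 Å at the product end of the path. The new bond stands at a C6-N3 bond order of 0.18 at the transition state, and C6-N3 has made 11% of its change in bond order. The bonds along the chain carry an N9-C8 bond order of 1.11, a C6-N1 bond order of 2.17 and a C8-N3 bond order of 1.70. This is an early transition state, and the path has a single stage.

Does charge shift between the two closing atoms on the way to this point? The calculation places C6 with a charge of -0.02 e at the reactant end of the path and C6 with a charge of 0.04 e at the transition state. At the other closing atom it places N3 with a charge of -0.32 e at the reactant end of the path and N3 with a charge of -0.31 e at the transition state.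

The height of the climb comes next. Here the level is B3LYP-D3(BJ)/def2-SVP in the gas phase, energies are told in electronic energy and a barrier is measured from the minimum at the reactant end of the path, save where something else is named. On the geometries optimised at B3LYP-D3(BJ)/def2-SVP, the saddle point's and those of the minima on both sides, the barrier in electronic energy above the minimum at the reactant end of the path in the gas phase comes to 5.4 kcal/mol at B3LYP-D3(BJ)/def2-SVP, 5.7 kcal/mol at M06-2X/6-311+G(d,p), 5.6 kcal/mol at PBE0-D3(BJ)/def2-SVP and 4.5 kcal/mol at ωB97X-D/6-311+G(d,p). What does a polar continuum medium do to this figure? The barrier, counted from the minimum at the reactant end of the path, moves by 0.7 kcal/mol on the way from the gas phase into the SMD (solvation model based on density) continuum model of acetonitrile, at B3LYP-D3(BJ)/def2-SVP, in electronic energy: the two values count as about the same.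

Where does the step end? The closure to the ring comes with a -56.1 kcal/mol reaction energy at B3LYP-D3(BJ)/def2-SVP in the gas phase, in electronic energy, between the minima at the two ends of the path. B3LYP-D3(BJ)/def2-SVP puts this step's reaction energy too high: on the same geometries ωB97M-V/def2-TZVP gives -64.2 kcal/mol.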